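The ring in which the bonds change has five atoms, and it can be read from the reaction as drawn, `FC(F)(F)c1ccc([N:1]=[N+:2]=[N-:4])cc1.CC[C:8]#[C:9]C>>CC[c:8]1[n:1](-c2ccc(C(F)(F)F)cc2)[n:2][n:4][c:9]1C`. N1, N2 and N4 belong to the azide `[N-:4]=[N+:2]=[N:1]c1ccc(C(F)(F)F)cc1`, whose N1 carries the aryl ring with its trifluoromethyl group. C8 and C9 belong to the alkyne `C[C:9]#[C:8]CC`, where C8 bears the ethyl group and C9 the methyl group. Two new bonds form, N1-C8 and N4-C9, and these close the ring.

As drawn, from left to right, this step is a 1,3-dipolar cycloaddition of an azide to an alkyne.

As a synthetic chemist I want to know how high the barrier of this step is. From which starting point is that height counted? How far does the number move when the starting point moves? And how far does it move when the method changes on the same geometries?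

The level is ωB97M-V/def2-TZVP//B3LYP-D3(BJ)/def2-SVP in the gas phase and the energies are given in electronic energy, unless something else is named; a barrier is counted from the separated molecules. For this step the calculation arrives at a barrier in electronic energy above the separated molecules at ωB97M-V/def2-TZVP//B3LYP-D3(BJ)/def2-SVP in the gas phase that comes to 20.4 kcal/mol.

A second starting point exists for this step. The same saddle point carries a barrier in electronic energy above the complex of the two partners at ωB97M-V/def2-TZVP//B3LYP-D3(BJ)/def2-SVP in the gas phase that comes to 25.6 kcal/mol. How far apart do the two starting points lie with the method that made the geometries? Counted from the complex of the two partners the barrier in electronic energy at B3LYP-D3(BJ)/def2-SVP in the gas phase is 7.3 kcal/mol higher than counted from the separated molecules. The depth of the complex is no sharp number here: in a double-zeta basis close partners borrow each other's basis functions, and that lowers both the complex and the transition state by a few kcal/mol against the separated molecules.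

The method is the next thing to vary. The geometries stay where they are, and only the method used for the energy changes. On the geometries optimised at B3LYP-D3(BJ)/def2-SVP, the saddle point's and those of the minima on both sides, the barrier in electronic energy above the separated molecules in the gas phase comes to 14.4 kcal/mol at B3LYP-D3(BJ)/def2-SVP, 14.8 kcal/mol at PBE0-D3(BJ)/def2-SVP, 19.7 kcal/mol at ωB97X-D/6-311+G(d,p), 22.2 kcal/mol at ωB97X-D/def2-TZVP and 20.4 kcal/mol at ωB97M-V/def2-TZVP.

Each of the other methods can then be held against the one that made the geometries. To begin with, set against B3LYP-D3(BJ)/def2-SVP, PBE0-D3(BJ)/def2-SVP//B3LYP-D3(BJ)/def2-SVP moves the barrier, counted from the separated molecules, by 0.4 kcal/mol, which counts as about the same, both in electronic energy in the gas phase. Next, set against B3LYP-D3(BJ)/def2-SVP, ωB97X-D/6-311+G(d,p)//B3LYP-D3(BJ)/def2-SVP raises the barrier, counted from the separated molecules, by 5.2 kcal/mol, both in electronic energy in the gas phase. Then, set against B3LYP-D3(BJ)/def2-SVP, ωB97X-D/def2-TZVP//B3LYP-D3(BJ)/def2-SVP raises the barrier, counted from the separated molecules, by 7.8 kcal/mol, both in electronic energy in the gas phase.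

Where does the step lead? It ends at the five-membered ring `CC[c:8]1[c:9](C)[n:4][n:2][n:1]1-c1ccc(C(F)(F)F)cc1`, in which N1 carries the aryl ring, C8 the ethyl group and C9 the methyl group. For the finished ring the calculation comes to a reaction energy of -60.5 kcal/mol in electronic energy between the minima at the two ends of the path at B3LYP-D3(BJ)/def2-SVP in the gas phase. Beside it stands a reaction energy of -63.8 kcal/mol in electronic energy between the minima at the two ends of the path at ωB97M-V/def2-TZVP//B3LYP-D3(BJ)/def2-SVP in the gas phase.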